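`c1coc(-c2c[c:6]([O:9][CH2:5][CH:7]=[CH2:1])[cH:4][cH:2][cH:8]2)n1`

Two bonds to account for: C4-C1 has to form and O9-C5 has to break, in `c1coc(-c2c[c:6]([O:9][CH2:5][CH:7]=[CH2:1])[cH:4][cH:2][cH:8]2)n1>>C1=C(c2ncco2)[CH:8]=[CH:2][C@H:4]([CH2:1][CH:7]=[CH2:5])[C:6]1=[O:9]`. The step drawn here, read from left to right, is a Claisen-type [3,3]-sigmatropic rearrangement of an allyl vinyl or allyl aryl ether, sulfide or amine.

Reading the left side: O9 links the ring carbon C6 to the allyl chain, with C5 the methylene on oxygen, C7 the middle carbon and C1 the terminal methylene. C4 is the ring carbon next to C6 and carries a hydrogen. C8 is bonded to the ring carbon that bears the oxazole. On the right side, C4 is a saturated ring carbon holding that hydrogen and the allyl chain, now attached through C1. C6-O9 rises to a double bond, which makes C6 a ketone carbon. C5-C7 rises to a double bond and C7-C1 drops to a single bond. Around the carbocycle, C4-C6 and C4-C2 drop to single bonds and C2-C8 rises to a double bond.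

The saddle point and the minima on both sides were optimised at B3LYP-D3(BJ)/def2-SVP, and every other level here is a single point on those geometries. At the saddle point, O9, C5, C7, C1, C4 and C6 form a ring of six atoms, in a boat. Open questions: how high is the barrier at the geometry's own level? What do the other levels make of this same saddle point? How far apart do they put it, and what becomes of the reaction energy?

The setting, unless another is named: electronic energy, B3LYP-D3(BJ)/def2-SVP, the gas phase, with a barrier measured from the reactant at its lowest located minimum. For this step the calculation finds a 38.2 kcal/mol barrier at B3LYP-D3(BJ)/def2-SVP in the gas phase, in electronic energy, above the reactant at its lowest located minimum. Changing the basis set alone, on the same geometries, the step comes to a 36.1 kcal/mol barrier at B3LYP-D3(BJ)/def2-TZVP//B3LYP-D3(BJ)/def2-SVP in the gas phase, in electronic energy, above the reactant at its lowest located minimum. Next, another functional on that basis set: here the step has a 45.3 kcal/mol barrier at ωB97M-V/def2-TZVP//B3LYP-D3(BJ)/def2-SVP in the gas phase, in electronic energy, above the reactant at its lowest located minimum. The remaining level, again on that basis set, gives a 44.9 kcal/mol barrier at ωB97X-D/def2-TZVP//B3LYP-D3(BJ)/def2-SVP in the gas phase, in electronic energy, above the reactant at its lowest located minimum.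

Now the reaction energies, in the same order of levels. Between the two ends of the step, the first two levels have a 10.4 kcal/mol reaction energy at B3LYP-D3(BJ)/def2-SVP in the gas phase, in electronic energy, between the reactant and the product, each at its lowest located minimum and a 9.6 kcal/mol reaction energy at B3LYP-D3(BJ)/def2-TZVP//B3LYP-D3(BJ)/def2-SVP in the gas phase, in electronic energy, between the reactant and the product, each at its lowest located minimum. The other two come with a 9.5 kcal/mol reaction energy at ωB97M-V/def2-TZVP//B3LYP-D3(BJ)/def2-SVP in the gas phase, in electronic energy, between the reactant and the product, each at its lowest located minimum and an 8.9 kcal/mol reaction energy at ωB97X-D/def2-TZVP//B3LYP-D3(BJ)/def2-SVP in the gas phase, in electronic energy, between the reactant and the product, each at its lowest located minimum.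

Last, each level against the geometry's own one, barrier by barrier. Going from B3LYP-D3(BJ)/def2-SVP to B3LYP-D3(BJ)/def2-TZVP//B3LYP-D3(BJ)/def2-SVP, in electronic energy in the gas phase, lowers the barrier, counted from the reactant at its lowest located minimum, by 2.1 kcal/mol. For the next level in line, going from B3LYP-D3(BJ)/def2-SVP to ωB97M-V/def2-TZVP//B3LYP-D3(BJ)/def2-SVP, in electronic energy in the gas phase, raises the barrier, counted from the reactant at its lowest located minimum, by 7.1 kcal/mol. And for the remaining one, going from B3LYP-D3(BJ)/def2-SVP to ωB97X-D/def2-TZVP//B3LYP-D3(BJ)/def2-SVP, in electronic energy in the gas phase, raises the barrier, counted from the reactant at its lowest located minimum, by 6.7 kcal/mol.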